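`C[C@H:8]([C:9](CC#N)=[O:2])[Si:6](C)(C)C>>C/[CH:8]=[C:9](\CC#N)[O:2][Si:6](C)(C)C`

`CCO[C:9](=[O:2])[C@H:8](C)[Si:6](C)(C)C>>CCO/[C:9]([O:2][Si:6](C)(C)C)=[CH:8]\C`

Each of the two reactions drawn here, read from left to right, is a 1,3-shift of a silyl group from carbon to oxygen.

Same in both: C8 carries a methyl group, one hydrogen and a trimethylsilyl group whose silicon is Si6, and C8 is a stereocentre as drawn. C8 is bonded to the carbonyl carbon C9, and C9 is double-bonded to O2. Bond changes, for both: Si6-O2 forms and Si6-C8 breaks, in the same step. C8-C9 rises to a double bond. C9-O2 drops to a single bond. Note for later: the three methyl groups stay on Si6 throughout.

The one thing changed is the group on C9. The cyanomethyl member starts from a ketone: a methylene joins C9 to the cyano group. The ethoxy member starts from an ethyl ester: the ethoxy group is bound to C9 through its oxygen. Either way, the varied group sits directly on C9, a reacting atom, and C9 is bonded to both C8 and O2.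

Products: the cyanomethyl member gives a silyl enol ether and the ethoxy member a silyl ketene acetal. In each, O2 bears the trimethylsilyl group. C8 keeps its methyl group and its hydrogen and is no longer a stereocentre.

Gaps of 1.0 kcal/mol or less are left uncalled; no structure is optimised anew in the solvent model: the geometries are the gas-phase ones; the kind of energy and the level stay the same throughout: electronic energy, at B3LYP-D3(BJ)/def2-SVP; the two barriers have one kind of zero: the reactant at its lowest located minimum.

In the gas phase the calculation gives 34.9 kcal/mol for the cyanomethyl member and 37.9 kcal/mol for the ethoxy member; the cyanomethyl member's is the lower by 3.0 kcal/mol.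

The barriers in a conductor-like polarizable continuum model of acetonitrile are 35.6 kcal/mol for the cyanomethyl member and 39.3 kcal/mol for the ethoxy member: the two lie 3.7 kcal/mol apart, and the cyanomethyl member has the lower barrier.

The change from the gas phase to the conductor-like model of acetonitrile moves the cyanomethyl member's barrier by +0.7 kcal/mol and the ethoxy member's by +1.4 kcal/mol: the gap (the ethoxy member's barrier less the cyanomethyl member's) goes from +3.0 kcal/mol to +3.7 kcal/mol and so moves by 0.7 kcal/mol.

With 196 pairs of 185 reactions of this class counted, the median size of a barrier's move is 0.8 kcal/mol, that of a gap's move 0.5 kcal/mol; 0.9 kcal/mol or less holds for eight of ten gaps; where the gap is called in the gas phase, in 127 pairs, the order holds in the conductor-like model of acetonitrile in 114, turns in none and is too close to call in 13; this pair is among those counted.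

Should a further pair of this class come up, carry the gap over from the gas phase to the conductor-like model of acetonitrile unchanged and allow 0.9 kcal/mol, which covers eight cases of ten; a single barrier moves further, though by less than twice as much: 0.8 kcal/mol in the median against 0.5 kcal/mol; how true the continuum model is lies outside these numbers.

This pair's own move of the gap, 0.7 kcal/mol, lies within the 0.9 kcal/mol of eight in ten; the order of the two holds, with the cyanomethyl member the lower in the gas phase as in the conductor-like model of acetonitrile.

How often such an estimate holds was counted on some computed cases of the class; for further cases it may hold less often.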